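Which bonds have to be made and broken in `CC(=O)[N-:7][N+:3](C)=[CH2:2].CN(C)C(=O)[C:5]#[CH:4]>>CC(=O)[N:7]1[N:3](C)[CH2:2][C:5](C(=O)N(C)C)=[CH:4]1`? As drawn, from left to right, this step is a 1,3-dipolar cycloaddition of an azomethine imine to an alkyne.

Two bonds form, C2-C5 and N7-C4. C2-N3 drops to a single bond, and the triple bond C5-C4 drops to a double bond. The drawing shows no bond that breaks outright, and no atom leaves either partner.

What does each reactant bring to these bonds? The azomethine imine `[CH2:2]=[N+:3](C)[N-:7]C(C)=O` is an open chain with two bonded nitrogens. N7 carries a formal negative charge and an acetyl group. N3 carries a formal positive charge and a methyl group, and its double bond runs to C2, a methylene end.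

The alkyne `[CH:4]#[C:5]C(=O)N(C)C` has a terminal carbon, C4, with one hydrogen. Its other alkyne carbon, C5, bears the dimethylamide group through that group's carbonyl carbon.

What stands on the product side? `CC(=O)[N:7]1[CH:4]=[C:5](C(=O)N(C)C)[CH2:2][N:3]1C` is a neutral molecule, and the formal charges on N7 and N3 are gone. It has a five-membered ring of two nitrogens and three carbons. The methylene carbon C2 is bonded to the amide-bearing C5, and N7 is bonded to the hydrogen-bearing C4.

The comparison is of electronic energies in the gas phase; one set of geometries, optimised at B3LYP-D3(BJ)/def2-SVP, serves both levels; a reaction energy is the difference between the separate, relaxed molecules of the two sides. At B3LYP-D3(BJ)/def2-SVP this step's reaction energy is -68.5 kcal/mol; at ωB97M-V/def2-TZVP it is -66.6 kcal/mol, a shift of +1.9 kcal/mol. For this class (137 counted steps), the shift has a median of +1.7 kcal/mol, eight of ten from +0.7 kcal/mol to +2.8 kcal/mol; this step is among those counted and lies inside that span. Given a further step of the class, the class's rule gives its reaction energy at ωB97M-V/def2-TZVP as the one at B3LYP-D3(BJ)/def2-SVP plus 1.7 kcal/mol; the margin is 1.1 kcal/mol (how far the span above reaches from its median); that margin is on the change of level alone. This step by the rule: -68.5 kcal/mol plus 1.7 kcal/mol comes to -66.8 kcal/mol; at ωB97M-V/def2-TZVP the calculation gives -66.6 kcal/mol, a gap of 0.2 kcal/mol, inside the margin.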